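I read the drawing before anything else: `C[C@H:8]1[CH:9]=[C:5](c2ccccc2Cl)[CH2:2][N:6]=[N:7]1>>C/[CH:8]=[CH:9]/[C:5](c1ccccc1Cl)=[CH2:2].[N:6]#[N:7]`. The ring as drawn is six-membered. C8 carries a methyl group and one hydrogen. It is bonded to N7 on one side and to C9 on the other. C9 carries one hydrogen and is doubly bonded to C5. C5 carries the chlorophenyl group, with the chlorine on the ring carbon next to the point of attachment. C2 is a bare methylene between C5 and N6. N6 and N7 share a double bond. So the two nitrogens sit side by side, and each is tied to the rest of the ring by one single bond to carbon.

As drawn, from left to right, this step is a retro-Diels-Alder loss of dinitrogen from a 3,6-dihydropyridazine to a diene.

Now I list the bonds. C8-N7 breaks. C2-N6 breaks. C8-C9 rises to a double bond. C5-C2 rises to a double bond. C9-C5 drops to a single bond. N6-N7 rises to a triple bond, and the two nitrogens leave as dinitrogen. The four carbons C8, C9, C5 and C2 stay joined as a chain. That chain is the diene, with the methyl group on C8 and the chlorophenyl group still on C5. Two bonds to watch, then: both are carbon-nitrogen bonds, one at each side of the nitrogen pair.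

Before any number, I set down what a forecaster expected from the structures alone. The forecaster reasoned that the triple bond of dinitrogen and the conjugated diene would make this loss strongly downhill. It expected an early transition state for that reason, with both carbon-nitrogen bonds only moderately stretched. The forecaster reasoned that the methyl group on C8 would stabilise the allylic centre developing there. It thought the aryl group on C5 would give little help to a break at C2-N6. It therefore expected C8-N7 to run ahead of C2-N6. It still expected a single stage: both bonds would finish within one transition state, with no intermediate. It also expected the driving force to help the barrier, and it guessed a value for it.

Now I turn to the calculation. What follows is electronic energy at B3LYP-D3(BJ)/def2-SVP in the gas phase wherever nothing else is named, with each barrier counted from the minimum at the reactant end of the path. By bond order is meant the Wiberg bond order in the IAO basis, by charge the IAO charge.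

Where does the transition state lie? The transition state comes at 28% of the stretch of the path in which the bonds change. I want the two breaking bonds at that spot. 28% into the stretch of the path in which the bonds change, the electronic energy at B3LYP-D3(BJ)/def2-SVP in the gas phase stands at 8.9 kcal/mol above the minimum at the reactant end of the path; C8-N7 is 1.88 Å long (bond order 0.54), C2-N6 is 1.77 Å long (0.64). As for the position of this point, the blind forecast that the transition state would be early holds: judged by how far the bond changes have come, the transition state is early.

The height of the transition state comes next. I take the path's own figure first. The calculation gives an 8.9 kcal/mol barrier in electronic energy above the minimum at the reactant end of the path at B3LYP-D3(BJ)/def2-SVP in the gas phase. Beside it stands a 12.1 kcal/mol barrier in electronic energy above the minimum at the reactant end of the path at ωB97M-V/def2-TZVP//B3LYP-D3(BJ)/def2-SVP in the gas phase. The blind forecast of 30.0 kcal/mol for the barrier in electronic energy above the minimum at the reactant end of the path at B3LYP-D3(BJ)/def2-SVP in the gas phase lies 21.1 kcal/mol over the calculated value.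

Next I ask about the sequence. Do the two breaking bonds change one after the other? I look at where each reaches the middle of its change. C8-N7 reaches half of its change at 33% of the stretch of the path in which the bonds change. C2-N6 reaches half of its change at 38% of that stretch. The blind forecast that C8-N7 would change before C2-N6 along the path has the numbers leaning in its favour: they put C8-N7 ahead, though not by enough on every measure for a firm call.

What about the shape of the whole path? The forecast that the path would run in one stage holds: the path has a single stage.

I move on past the transition state and look at the same two bonds again, with their lengths and bond orders. 52% into the stretch of the path in which the bonds change, the electronic energy at B3LYP-D3(BJ)/def2-SVP in the gas phase stands at 0.1 kcal/mol above the minimum at the reactant end of the path; C8-N7 is 2.11 Å long (bond order 0.24), C2-N6 is 2.03 Å long (0.29).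

One more stop remains. I take the last point of that stretch and read the same two bonds there. 100% into that stretch the energy stands at -22.4 kcal/mol; C8-N7 is 2.51 Å long (bond order 0.05), C2-N6 is 2.54 Å long (0.05). The point at 100% of that stretch is not the path's end: its energy stands 8.8 kcal/mol above the minimum at the product end of the path. The step has a reaction energy in electronic energy between the minima at the two ends of the path at B3LYP-D3(BJ)/def2-SVP in the gas phase that comes to -31.2 kcal/mol.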